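`C[Si](C)(C)c1ccc[c:2]([O:5][C:6](C)=[S:4])c1`

Two bonds are at stake in this step, C2-S4 and C2-O5, and you can read them off the drawing: `C[Si](C)(C)c1ccc[c:2]([O:5][C:6](C)=[S:4])c1>>C[Si](C)(C)c1ccc[c:2]([S:4][C:6](C)=[O:5])c1`. C2-S4 forms and C2-O5 breaks. The step drawn here, read from left to right, is a 1,3 shift of an aryl group from oxygen to sulfur in O-aryl thiono compounds.

What else do you see in the structures? C2 is a carbon of the benzene ring, and a trimethylsilyl group stands on the same ring, meta to C2. C6 carries a methyl group and lies between O5 and S4. In the drawing, O5-C6 rises to a double bond and C6-S4 drops to a single bond. So C2 has to pass from O5 to S4 across C6.

That leaves you with some open questions. How long are the two reacting bonds at the saddle point? How far has each one come? Where between reactant and product does that point lie? And how high is the climb?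

Take the geometry to begin with. The breaking bond starts from a C2-O5 distance of 1.39 Å at the reactant end of the path. The optimised saddle structure has 2.31 Å for C2-S4 and 1.88 Å for C2-O5 at the transition state, and it carries a single imaginary frequency of 566i cm-1. The product has a C2-S4 distance of 1.78 Å at the product end of the path.

How far has each bond come? For that you need bond orders and charges, and here bond orders are Wiberg bond orders in the IAO basis and charges are IAO charges, at B3LYP-D3(BJ)/def2-SVP. The saddle structure has a bond order of 0.52 for C2-S4 at the transition state and a bond order of 0.42 for C2-O5. C2-S4 has covered 51% of the way to its product bond order, and C2-O5 has covered 56% of the way to its product bond order. At the transition state, C2-O5 and C2-S4 are about equally far along. On average the two forming and breaking bonds stand at 53% of their change in bond order at the transition state, and the saddle point is central. The path runs in one stage.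

What about the two bonds to C6? The same structure shows a bond order of 1.50 for O5-C6 at the transition state and a bond order of 1.37 for C6-S4.

And where does the charge go as C2 crosses over? On the oxygen side the calculation pairs O5 with a charge of -0.28 e at the reactant end of the path with O5 with a charge of -0.35 e at the transition state. On the sulfur side you find S4 with a charge of -0.15 e at the reactant end of the path beside S4 with a charge of -0.06 e at the transition state.

Now for the height of the climb. Here, unless something else is named, barriers are counted from the minimum at the reactant end of the path and given in free energy (harmonic, 1 M), in the gas phase, at M06-2X/def2-TZVP//B3LYP-D3(BJ)/def2-SVP. The computed climb comes out as a barrier that comes to 44.7 kcal/mol above the minimum at the reactant end of the path, in free energy (harmonic, 1 M) at M06-2X/def2-TZVP//B3LYP-D3(BJ)/def2-SVP in the gas phase.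

Where does the step end? At the far side of the saddle point stands a reaction energy of -11.9 kcal/mol between the minima at the two ends of the path, in free energy (harmonic, 1 M) at M06-2X/def2-TZVP//B3LYP-D3(BJ)/def2-SVP in the gas phase.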